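The bonds to be made and broken are read from the reaction `C[N+:1](=[CH2:6])[CH-:2]/[CH:5]=[C:3](/c1cc(F)cc(F)c1)[CH3:9]>>C[N:1]([CH3:6])/[CH:2]=[CH:5]\[C:3](c1cc(F)cc(F)c1)=[CH2:9]`: H9-C6 forms and H9-C9 breaks.

The step drawn here, read from left to right, is a [1,6] shift of hydrogen from a methyl group, cis to the dipole on the far carbon of the vinyl group, to the methylene end of a vinyl azomethine ylide, giving an N-methyl-1-aminodiene.

What is the molecule on the left? It is an ylide with a formal plus charge on N1 and a formal minus charge on C2. N1-C6 is drawn as a double bond, and C6 is a methylene carbon. C3-C5 is also drawn as a double bond, and C9 is the methyl carbon on C3 that holds H9.

What is the molecule on the right? It carries no formal charge on any atom. C6 now holds the former H9 as a methyl carbon, and N1 bears two methyl groups. C2, C5, C3 and C9 make up a diene, with the double bonds C5-C2 and C9-C3 joined through C3-C5.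

Which further bonds change as drawn? N1-C6 drops to a single bond, and C3-C5 drops to a single bond. C5-C2 rises to a double bond, and C9-C3 rises to a double bond.

What sits at the reacting atoms? C6 has two hydrogens on the left and three on the right, while C9 has three on the left and two on the right. C3 carries a phenyl ring with fluorine at both positions meta to C3. On the right, N1 and C3 stand cis across C5-C2.

Everything here is at B3LYP-D3(BJ)/def2-SVP in the gas phase, the geometries and harmonic frequencies too; both reaction energies are taken between the reactant and the product, each at its lowest located minimum, the reactant side's energy being taken off the product side's; in this class one molecule becomes another.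

This step has an electronic reaction energy of -17.5 kcal/mol; with zero-point energy it stands at -16.7 kcal/mol: a correction of +0.8 kcal/mol.

Every vibration keeps some energy even at absolute zero, its zero-point energy, and the correction is the change of that energy; the number of molecules stays the same, so no free motion is traded for vibration: the correction comes from vibrations that have grown stiffer or softer.

Whatever the class, over 17,607 computed steps in which one molecule becomes another, the largest with 26 non-hydrogen atoms, the median of the corrections is 0.0 kcal/mol and four in five fall between -0.9 kcal/mol and +1.9 kcal/mol; without a class to go by, the rule by the count of molecules gives the estimate: the electronic reaction energy itself, with a margin of 1.9 kcal/mol.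

Counting this class alone, 127 steps give a median correction of +1.0 kcal/mol, four in five between +0.6 kcal/mol and +1.6 kcal/mol; this step lies inside that range.

With the class known, add 1.0 kcal/mol to a further step's electronic reaction energy to get the one with zero-point energy, with a margin of 0.6 kcal/mol, that range's farthest reach from its median, which covers at least four in five of the counted steps; a margin here is on the correction alone, not on the reaction energy's own accuracy; the class's margin, 0.6 kcal/mol, is more than half of its median correction's 1.0 kcal/mol: the class's rule tells the sign of the correction rather than its size.

Worked on this step, the rule by the count of molecules keeps -17.5 kcal/mol; the calculation has -16.7 kcal/mol; the two lie 0.8 kcal/mol apart, inside the count's margin of 1.9 kcal/mol.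

By the class's rule the estimate is -17.5 kcal/mol plus 1.0 kcal/mol, or -16.5 kcal/mol: a gap of 0.2 kcal/mol to the computed -16.7 kcal/mol, inside that rule's margin of 0.6 kcal/mol; on this step the class's rule is the closer of the two.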